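`Cl[C:5]([CH:7]=[C:6]=[O:9])=[O:2].Cl[C:3]#[CH:1]>>Cl[c:5]1[cH:7][c:6](=[O:9])[c:3](Cl)[cH:1][o:2]1` is the chloro member, `Cl[C:5]([CH:7]=[C:6]=[O:9])=[O:2].FC(F)(F)[C:3]#[CH:1]>>FC(F)(F)[c:3]1[c:6](=[O:9])[cH:7][c:5](Cl)[o:2][cH:1]1` the trifluoromethyl member. One class holds both reactions shown: taken from left to right as drawn, either one is a [4+2] cycloaddition of an alpha-oxoketene with an alkyne to a 4H-pyran-4-one.

Same in both: the left-hand side holds the alpha-oxoketene `Cl[C:5]([CH:7]=[C:6]=[O:9])=[O:2]` and a terminal alkyne, and the right-hand side is one six-membered ring made of O2, C1, C3, C6, C7 and C5. On the alkyne, C1 is the end bearing hydrogen and C3 the end bearing the group that differs. Two bonds are new on the right in both members: O2-C1 and C6-C3. None of the connections drawn on the left is gone. O2-C5 drops to a single bond, and so does C7-C6, while C5-C7 rises to a double bond. C1-C3, a triple bond on the left, is a double bond in the ring. O2 starts as the carbonyl oxygen on C5 and ends as the ring oxygen between C5 and C1. C6 starts as the ketene carbon and ends as the ring carbonyl carbon between C7 and C3.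

The one group that differs is chlorine in the chloro member and trifluoromethyl in the trifluoromethyl member. It sits directly on C3 on both sides: on the alkyne carbon at the left, on the ring carbon at the right. C3 is itself an end of the new C6-C3 bond, and in the ring the group is next to C6 and C1.

Neither the kind of energy nor the medium changes: each number is an electronic reaction energy in the gas phase; structures are not part of the comparison: reactants and products are those optimised at B3LYP-D3(BJ)/def2-SVP for both levels; both reaction energies are defined alike: the difference between the separate, relaxed molecules of the two sides, with the left-hand side subtracted; lower means further towards the negative; at 1.0 kcal/mol or less apart, two reaction energies are too close to call.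

The chloro member's reaction energy at M06-2X/def2-TZVP amounts to -49.7 kcal/mol, the trifluoromethyl member's to -50.8 kcal/mol; the difference comes to 1.1 kcal/mol, and the lower value belongs to the trifluoromethyl member.

Taken at ωB97M-V/def2-TZVP, the reaction energy is -49.8 kcal/mol in the chloro member's case and -50.1 kcal/mol in the trifluoromethyl member's: a difference of 0.3 kcal/mol, too close to call.

On paper, the trifluoromethyl member's reaction forwards and the chloro member's backwards add up to an exchange, whose energy is the trifluoromethyl member's reaction energy less the chloro member's.

The step from M06-2X/def2-TZVP to ωB97M-V/def2-TZVP changes the reaction energy of the chloro member by -0.1 kcal/mol and that of the trifluoromethyl member by +0.7 kcal/mol; the difference between the two changes by 0.8 kcal/mol, from -1.1 kcal/mol to -0.3 kcal/mol.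

From 229 reactions of this class 333 pairs were formed and counted: this change of level shifts a reaction energy by 0.5 kcal/mol and the difference within a pair by 0.3 kcal/mol, median sizes; in eight pairs out of ten the difference changes by at most 0.6 kcal/mol; a lower member can be named at M06-2X/def2-TZVP in 214 pairs: at ωB97M-V/def2-TZVP the same member is lower in 202, the other in none, and the call is too close in 12; this pair is part of that count.

Given a further pair from this class, carry the difference at M06-2X/def2-TZVP over unchanged; eight times out of ten the difference at ωB97M-V/def2-TZVP lies within 0.6 kcal/mol of that; of the 214 ranked pairs the ranking survives in 202; one reaction energy alone shifts by 0.5 kcal/mol in the median, more than the 0.3 kcal/mol of a difference but short of double; the accuracy of either level is not what these counts test.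

The rule, applied to this pair, misses by 0.8 kcal/mol, outside the 0.6 kcal/mol allowed; at M06-2X/def2-TZVP the lower reaction energy belongs to the trifluoromethyl member; at ωB97M-V/def2-TZVP the call is too close.

How often such an estimate holds was counted on some computed cases of the class; for further cases it may hold less often.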